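How much does it cost to carry one hydrogen across one bond? I start from the drawing: `c1ccc(CCC[S@H+:4][SiH2-:7])cc1>>c1ccc(CCC[S:4][SiH3:7])cc1`. As drawn, from left to right, this step is a shift of a hydrogen from sulfur to silicon in the Lewis adduct of a silylene with a single thiol molecule, the second half of the insertion into the S-H bond, computed in the gas phase.

I read the left side. S4 bears three groups: H4, Si7 and a three-carbon chain that ends in a phenyl ring. S4 carries a formal plus. Si7 carries a formal minus and two hydrogens of its own. On the right side both formal charges are gone, and Si7 carries three hydrogens. As drawn, two bonds change: Si7-H4 forms and S4-H4 breaks. The chain and the ring keep all their bonds. The whole event is confined to three atoms, and I keep my eyes on those.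

So I have my questions. How long are the two bonds to H4 at each end? Where does H4 stand at the saddle point? Which bond has moved further there? Where does the charge go? What does the crossing cost, and where does the step end?

I take the ends of the path. H4 starts on S4, with an S4-H4 distance of 1.36 Å at the reactant end of the path. It finishes on silicon, with an Si7-H4 distance of 1.49 Å at the product end of the path.

Now the saddle point. The optimised structure has 1.67 Å for Si7-H4 and 1.61 Å for S4-H4 at the transition state. H4 is bonded to neither atom in the way the drawings show, so I need a measure of each bond. I fix the convention: charges are IAO charges and bond orders are Wiberg bond orders in the IAO basis, at B3LYP-D3(BJ)/def2-SVP. Which of the two bonds has come further? The two stand at an Si7-H4 bond order of 0.52 at the transition state and an S4-H4 bond order of 0.45. Si7-H4 stands at 56% of its change in bond order, and S4-H4 stands at 55% of its change in bond order. Si7-H4 and S4-H4 are about equally far along at the transition state. I also note a synchronicity of 0.99 at the transition state. Where does this point lie between reactant and product? The transition state is central, and along the path the bonds change in one stage. And what of the bond that joins the two heavy centres? I read an Si7-S4 bond order of 0.79 at the transition state.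

Next the charge. The drawing places plus on S4 and minus on Si7. Do the computed charges carry that contrast, and what becomes of it? The two atoms begin with a charge of 0.20 e on S4 at the reactant end of the path and a charge of -0.07 e on Si7. The same two atoms then carry a charge of -0.04 e on S4 at the transition state and a charge of 0.16 e on Si7.

Now the cost. Unless something else is named, barriers are counted from the minimum at the reactant end of the path and given in free energy (low modes after Grimme, 1 M), in the gas phase, at ωB97M-V/def2-TZVP//B3LYP-D3(BJ)/def2-SVP. The crossing of H4 comes out as a 16.8 kcal/mol barrier above the minimum at the reactant end of the path, in free energy (low modes after Grimme, 1 M) at ωB97M-V/def2-TZVP//B3LYP-D3(BJ)/def2-SVP in the gas phase.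

Where does the step end? The calculation closes it with a -43.8 kcal/mol reaction energy between the minima at the two ends of the path, in free energy (low modes after Grimme, 1 M) at ωB97M-V/def2-TZVP//B3LYP-D3(BJ)/def2-SVP in the gas phase.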